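`C/[C:8]([C:4](=O)O)=[CH:7]/[O:6]O`

C4-O6 to make, C4-C8 and C7-O6 to break, all in one step: `C/[C:8]([C:4](=O)O)=[CH:7]/[O:6]O>>C[C:8]#[CH:7].O=[C:4](O)[O:6]O`. Sorted by what happens to the bonds, this step stands with steps that start from one molecule, from a public data set, recomputed at one level, in which likewise a carbon-oxygen bond forms, a carbon-carbon bond breaks, a carbon-oxygen bond breaks and a carbon-carbon double bond becomes a triple bond. Membership goes by the changing bonds and by which of them share an atom, not by what else the molecule bears; the largest member has 10 non-hydrogen atoms.

The reactant is an open-chain unsaturated carboxylic acid that also carries a hydroperoxy group. Its backbone is the double bond C8-C7. C8 is the end with no hydrogen: it bears the methyl group and the carboxyl carbon C4. C4 has its carbonyl oxygen and its hydroxyl group, both outside the set of reacting atoms. C7 is the other end, with one hydrogen and the hydroperoxy group, attached through O6. The outer oxygen of that group carries a hydrogen and stands beyond the reacting atoms too. O6 and C4 are unbonded in the reactant, three bonds apart along the path through C7 and C8. At the saddle point the reacting atoms C4, C8, C7 and O6 form a ring of four atoms. The molecule splits into two products. One is propyne: C8-C7 is now a triple bond, with the methyl group on C8 and the hydrogen on C7 as its only substituents. The other is peroxycarbonic acid: the new bond C4-O6 gives C4 a peroxy oxygen beside its carbonyl oxygen and hydroxyl group.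

The two barriers told here count from the minimum at the reactant end of the path; in this class one molecule passes through the saddle point; all at B3LYP-D3(BJ)/def2-SVP, geometries and harmonic frequencies too, as an ideal gas at 298.15 K and 1 atm. Three terms lead from the electronic barrier to the free energy of activation: zero-point energy, thermal enthalpy, and minus the temperature times the entropy, each as a change. This step's barrier goes from 87.5 kcal/mol in electronic energy to 83.0 kcal/mol in free energy: by -4.5 kcal/mol. By itself the entropy term is -1.0 kcal/mol: on one molecule's way to the saddle point, translation and nearly all rotation stay as they were. 78 steps counted for the class: a median correction of -3.0 kcal/mol, four in five between -4.5 kcal/mol and -2.0 kcal/mol; this step's correction lies at the lower end of that range. To estimate a further step of this class, take 3.0 kcal/mol off its electronic barrier and expect to be within 1.5 kcal/mol, as for at least four in five counted steps. Tried on this step: 87.5 kcal/mol with 3.0 kcal/mol taken off comes to 84.5 kcal/mol; the calculation gives 83.0 kcal/mol: 1.5 kcal/mol off, inside the margin.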